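Take the groups on the reacting atoms, class, as drawn here: `OC(=O)[C:3]([C@H]1C[C@@]2(O)C(C)=CC([C@@H]2[C@H](CC1)C)=O)=[CH2:4].[C:6](C)(C)C>>O=C([C:3]([CH2:4][C:6](C)(C)C)[C@@H]1CC[C@@H]([C@H]2C(=O)C=C([C@@]2(C1)O)C)C)O`. What sits where? You see C4 as a bare methylene end with two hydrogens. Its neighbour C3 bears the carboxylic acid group and a ring carbon, and C6 is the radical carbon of the tert-butyl radical, carrying three methyl groups.

The drawing shows an attack of a carbon radical at the unsubstituted end of an alkene that bears a carbonyl group. Which bonds change? One bond forms, C4-C6, and C4-C3 becomes single.

What would you expect from these structures? The forecaster reasoned that the three methyl groups would make the tert-butyl radical strongly nucleophilic. It reasoned that the carboxylic acid group would make the alkene an acceptor. The forecaster expected this polar match to stabilise the transition state. It expected delocalisation into the carboxyl group to stabilise the new radical at C3, so the step should be clearly exothermic. The forecaster judged that the intrinsic barrier should be small. It reasoned that a large substrate could bind the radical through dispersion contacts. That binding should be largely lost at the oriented transition state, and the apparent barrier would be raised. The forecaster expected an early transition state with a long forming C4-C6 bond.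

So what does the transition state look like? The computed structure shows C4-C6 of length 2.32 Å in the transition structure, beside a C4-C3 separation of 1.36 Å at the saddle. The guess of 2.35 Å for C4-C6 was 0.03 Å too long. And on either side of it? The computation yields C4-C3 at 1.33 Å at the reactant end, and then C4-C3 measuring 1.49 Å at the product end, alongside C4-C6 measuring 1.56 Å at the path's product end.

Now, how high is the barrier? Values are gas-phase electronic energy, counted from the complex of the two partners. The origin of energies and structures is OrbMol v2, a neural network potential. Here you get a barrier of 1.9 kcal/mol. The blind guess of 5.5 kcal/mol for the barrier came out 3.6 kcal/mol too high. And the energy of the whole step? The calculation arrives at a reaction energy of -26.2 kcal/mol, from one end of the path to the other. The barrier starts from a single arrangement and conformer of the partners, and a lower one may exist. The potential mimics ωB97M-V in def2-TZVPD.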